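What could be seen before any calculation, and what not? The forecaster had the drawn structures: the open-chain reactant `C/[CH:5]=[C:1](\N)[CH:7](C)[CH:4]=O` and the product `C[CH:5]1[C:1](N)([CH:4]=O)[CH:7]1C`, which holds a ring of three carbon atoms. It also had the list of bonds that change. C7-C5 forms, C1-C4 forms, and C7-C4 breaks, so the formyl carbon C4 moves from C7 to C1. The amino group stands on C1, and C5 and C7 each bear a methyl group. No energy, no length and no bond order were in view.

From there the forecaster reasoned that the formyl group would migrate while C7 swings toward C5, all in a single event. It reasoned that a shift with several carbon-carbon bonds reorganising at once should be costly. The forecaster thought that the amino group on C1 and the formyl group would work as a push-pull pair, and that this should take something off the barrier. The forecaster pictured the formyl group as caught midway in its transfer, and it expected both new bonds to be still long at the saddle point. The forecaster assumed that closing the small ring would cost energy, and it guessed a central transition state.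

What has to be known first is the geometry of the saddle point. Is it a proper one? The optimised structure has a single imaginary frequency of 419i cm-1, and the reacting atoms form a ring of four atoms there. How wide is the gap that closes the ring? The calculation finds a C7-C5 distance of 2.26 Å at the transition state. On this distance, the forecast of 2.10 Å for C7-C5 came out 0.16 Å too short. Where does the migrating carbon stand relative to its new partner? The same structure shows a C1-C4 distance of 1.67 Å. The forecast of 2.15 Å for C1-C4 came out 0.48 Å too long. And the bond that C4 has to give up? It stands at a C7-C4 distance of 1.51 Å, against a C7-C4 distance of 1.52 Å at the reactant end of the path.

Lengths alone do not say how much of each change is done. A convention is needed for that: by bond order is meant the Wiberg bond order in the IAO basis, by charge the IAO charge, at B3LYP-D3(BJ)/def2-SVP. For the ring closure, C7-C5 stands at 38% of its change in bond order at the transition state. For the arrival of the formyl carbon, C1-C4 stands at 66% of its change in bond order. For its departure, C7-C4 stands at 2% of its change in bond order. Which of these motions does the imaginary mode carry? There, of the stretching of the three forming and breaking bonds in the imaginary mode, C7-C5 makes up 49%, and of the stretching of the three forming and breaking bonds in the imaginary mode, C7-C4 makes up 9%. As an overall figure, on average the three forming and breaking bonds stand at 35% of their change in bond order at the transition state. The place of the saddle point on the path: the blind forecast that the transition state would be central does not hold: this is an early transition state.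

The remaining question is how high the saddle point lies. An energy needs its convention stated: barriers are counted from the minimum at the reactant end of the path; unless something else is named they are given in electronic energy, in the gas phase, at ωB97M-V/def2-TZVP//B3LYP-D3(BJ)/def2-SVP. The two minima are separated by a 5.9 kcal/mol reaction energy in electronic energy between the minima at the two ends of the path at ωB97M-V/def2-TZVP//B3LYP-D3(BJ)/def2-SVP in the gas phase. The climb to the saddle point comes out as a barrier of 68.4 kcal/mol in electronic energy above the minimum at the reactant end of the path at ωB97M-V/def2-TZVP//B3LYP-D3(BJ)/def2-SVP in the gas phase. Against that value, the blind forecast of 48.0 kcal/mol for the barrier in electronic energy above the minimum at the reactant end of the path at ωB97M-V/def2-TZVP//B3LYP-D3(BJ)/def2-SVP in the gas phase came out 20.4 kcal/mol too low.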